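In `CC(C)[C:3]([CH-:1][N+:9](C)=[CH2:6])=[C:10](C)[CH3:7]>>CC(C)/[C:3](=[CH:1]/[N:9](C)[CH3:6])[C:10](C)=[CH2:7]`, which bonds change, and what barrier does the calculation give for this step and for a next step of its class?

The H7-C7 bond has to break and the H7-C6 bond has to form. As drawn, from left to right, this step is a [1,6] shift of hydrogen from a methyl group, cis to the dipole on the far carbon of the vinyl group, to the methylene end of a vinyl azomethine ylide, giving an N-methyl-1-aminodiene. Look at the reactant from the nitrogen outward. N9 carries a formal positive charge, bears a methyl group and is doubly bonded to C6, a methylene carbon. N9 is also joined to C1, a carbon with one hydrogen and a formal negative charge. C1 is bonded to C3, which bears an isopropyl group and is doubly bonded to C10. C10 bears two methyl groups, and C7 is the one that holds H7. Once H7 has moved across, C7-C10 rises to a double bond, C3-C1 rises to a double bond, C10-C3 drops to a single bond and N9-C6 drops to a single bond. In the product, C6 is a methyl group on a neutral N9, C7 is a methylene end, and the formal charges are gone.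

Electronic energies in the gas phase, barriers from the reactant at its lowest located minimum; both levels on geometries from B3LYP-D3(BJ)/def2-SVP. At B3LYP-D3(BJ)/def2-SVP this step's barrier is 4.0 kcal/mol, at B3LYP-D3(BJ)/def2-TZVP 6.3 kcal/mol: a move by +2.3 kcal/mol. The class's own record, 127 steps computed alike: a median move of +2.2 kcal/mol, eight of ten from +1.8 kcal/mol to +2.5 kcal/mol: this step lies inside that span. The B3LYP-D3(BJ)/def2-TZVP barrier of a next step computed alike is estimated from its B3LYP-D3(BJ)/def2-SVP barrier by adding the class's median, and 0.4 kcal/mol is the allowance: of the steps counted, eight of ten or more bear that out. The bare distance between this step's two barriers is 2.3 kcal/mol; the sum comes to 6.2 kcal/mol with the median, 0.1 kcal/mol away: within the allowance. This step is itself among the 127 steps counted.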